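`CS(=O)(=O)[N:1]=[N+:2]=[N-:8].c1coc(C[C:3]#[CH:4])n1`

Start with the drawing. N1, one end of the azide, carries the methylsulfonyl group, N2 is the middle nitrogen, and N8 is the bare far end. C4 is the alkyne end and carries the hydrogen. C3 is the inner alkyne carbon, and it carries a methylene that links to the oxazole ring. The step as drawn: `CS(=O)(=O)[N:1]=[N+:2]=[N-:8].c1coc(C[C:3]#[CH:4])n1>>CS(=O)(=O)[n:1]1[n:2][n:8][c:3](Cc2ncco2)[cH:4]1`.

As drawn, from left to right, this step is a 1,3-dipolar cycloaddition of an azide to an alkyne.

N1-C4 is a new bond, and N8-C3 is a new bond. The product is a five-membered ring with three nitrogens in a row. The methylsulfonyl group stays on N1, and the oxazolylmethyl arm stays on C3.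

From these structures one would expect the sulfonyl group to activate the azide compared with an alkyl azide. The forecaster reasoned that the alkyne would act as an unactivated terminal alkyne, with the methylene insulating the oxazole ring. Thermal additions of this sort were expected to be slow without heat. The forecaster concluded that the barrier should sit somewhat below that of an alkyl azide. The forecaster reasoned that two pi bonds would be traded for two sigma bonds and a new ring, and it expected an exothermic step.

So how high is the barrier? What follows is electronic energy at ωB97M-V/def2-TZVP on geometries from B3LYP-D3(BJ)/def2-SVP in the gas phase, with each barrier counted from the separated molecules, wherever nothing else is named. The saddle point stands at a 19.4 kcal/mol barrier at ωB97M-V/def2-TZVP//B3LYP-D3(BJ)/def2-SVP in the gas phase, in electronic energy, above the separated molecules. The blind forecast of 23.0 kcal/mol for the barrier in electronic energy above the separated molecules at ωB97M-V/def2-TZVP//B3LYP-D3(BJ)/def2-SVP in the gas phase was 3.6 kcal/mol too high.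

Now walk through the kinds of energy for that one saddle point. With zero-point energy included, the figure is a 20.1 kcal/mol barrier at ωB97M-V/def2-TZVP//B3LYP-D3(BJ)/def2-SVP in the gas phase, in electronic energy with zero-point energy, above the separated molecules. Going from electronic energy to electronic energy with zero-point energy at B3LYP-D3(BJ)/def2-SVP in the gas phase moves the barrier, counted from the separated molecules, by 0.7 kcal/mol: the two values count as about the same. The enthalpy entry is a 19.8 kcal/mol barrier at ωB97M-V/def2-TZVP//B3LYP-D3(BJ)/def2-SVP in the gas phase, in enthalpy, above the separated molecules. Going from electronic energy to enthalpy at B3LYP-D3(BJ)/def2-SVP in the gas phase moves the barrier, counted from the separated molecules, by 0.4 kcal/mol: the two values count as about the same. Next comes a 32.3 kcal/mol barrier at ωB97M-V/def2-TZVP//B3LYP-D3(BJ)/def2-SVP in the gas phase, in free energy (harmonic, 1 atm), above the separated molecules. The low modes get their own treatment in the following entry, a 33.5 kcal/mol barrier at ωB97M-V/def2-TZVP//B3LYP-D3(BJ)/def2-SVP in the gas phase, in free energy (low modes after Grimme, 1 atm), above the separated molecules. The standard state of a free energy for dissolved species is a fixed reference concentration, the same for every species, to which that free energy is referred. Moved to that reference, the two free energies are a 30.4 kcal/mol barrier at ωB97M-V/def2-TZVP//B3LYP-D3(BJ)/def2-SVP in the gas phase, in free energy (harmonic, 1 M), above the separated molecules and a 31.6 kcal/mol barrier at ωB97M-V/def2-TZVP//B3LYP-D3(BJ)/def2-SVP in the gas phase, in free energy (low modes after Grimme, 1 M), above the separated molecules.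

Now keep the geometries and swap the functional. The barrier in electronic energy above the separated molecules in the gas phase, always with the saddle point and the minima on both sides as optimised at B3LYP-D3(BJ)/def2-SVP, comes to 13.5 kcal/mol at B3LYP-D3(BJ)/def2-SVP, 18.0 kcal/mol at B3LYP/6-31G(d), 18.8 kcal/mol at M06-2X/6-311+G(d,p), 16.7 kcal/mol at PBE0-D3(BJ)/def2-TZVP and 19.4 kcal/mol at ωB97M-V/def2-TZVP. Each swap can also be read against the geometry's own level. For the small split-valence basis, going from B3LYP-D3(BJ)/def2-SVP to B3LYP/6-31G(d)//B3LYP-D3(BJ)/def2-SVP, in electronic energy in the gas phase, raises the barrier, counted from the separated molecules, by 4.5 kcal/mol (this shift includes the effect of dropping the dispersion correction). The next swap is this one: going from B3LYP-D3(BJ)/def2-SVP to M06-2X/6-311+G(d,p)//B3LYP-D3(BJ)/def2-SVP, in electronic energy in the gas phase, raises the barrier, counted from the separated molecules, by 5.3 kcal/mol. The last one goes the same way: going from B3LYP-D3(BJ)/def2-SVP to PBE0-D3(BJ)/def2-TZVP//B3LYP-D3(BJ)/def2-SVP, in electronic energy in the gas phase, raises the barrier, counted from the separated molecules, by 3.2 kcal/mol.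

That leaves where the step leads. The separated molecules have a reaction energy of -68.8 kcal/mol at ωB97M-V/def2-TZVP//B3LYP-D3(BJ)/def2-SVP in the gas phase, in electronic energy, between the separate, relaxed molecules of the two sides. The blind forecast of -60.0 kcal/mol for the reaction energy in electronic energy between the separate, relaxed molecules of the two sides at ωB97M-V/def2-TZVP//B3LYP-D3(BJ)/def2-SVP in the gas phase was 8.8 kcal/mol too high. The path has a reaction energy of -63.2 kcal/mol at ωB97M-V/def2-TZVP//B3LYP-D3(BJ)/def2-SVP in the gas phase, in electronic energy, between the minima at the two ends of the path. The geometry's own level has a reaction energy of -62.2 kcal/mol at B3LYP-D3(BJ)/def2-SVP in the gas phase, in electronic energy, between the minima at the two ends of the path.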